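The groups at the reacting carbons can be read straight off the drawing: `CS[CH:2]=[C:4]=O.C1CO[CH:6]=[CH:7]C1>>CS[C@@H:2]1[C:4](=O)[C@H:6]2OCCC[C@@H:7]12`. The step drawn here, read from left to right, is a [2+2] cycloaddition of a ketene with an alkene to a cyclobutanone.

The ketene is a small molecule. C2 is double-bonded to C4, and C4 is double-bonded to its oxygen, so C4 carries no hydrogen and no other group. C2 carries one hydrogen and a methylthio group, which means that a sulfur atom sits directly on a reacting carbon. The alkene is a dihydropyran, a six-membered ring of five carbons and one oxygen, with its one double bond between C6 and C7. C6 carries one hydrogen and the ring oxygen. C7 carries one hydrogen and a ring methylene group. Three methylene groups in a row lead from C7 around the ring to the oxygen, and the ring has no other substituent. Both molecules are neutral.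

Two bonds must form. C2-C7 forms between the sulfur-bearing carbon of the ketene and the alkene carbon that carries the methylene group. C4-C6 forms between the central ketene carbon and the alkene carbon that carries the oxygen. C2-C4 drops to a single bond, and C6-C7 drops to a single bond. The double bond from C4 to its oxygen stands on both sides of the arrow. No atom leaves, and no hydrogen changes its place.

What is new in the product is a four-membered ring of C2, C4, C6 and C7, fused to the six-membered ring through the bond between C6 and C7. C4 is now a ketone carbon, while C2 keeps its sulfur group and C6 its oxygen. The drawing gives a defined configuration at C2, C6 and C7.

Counted from the separated molecules; in this class two molecules meet at the saddle point; all at B3LYP-D3(BJ)/def2-SVP, geometries and harmonic frequencies too, as ideal gases at 298.15 K and 1 atm each. The Gibbs free energy of activation is the electronic barrier plus the changes in zero-point energy and thermal enthalpy, plus the entropy term, which is minus the temperature times the change in entropy. The barrier goes from 19.7 kcal/mol in electronic energy to 34.1 kcal/mol in free energy: by +14.4 kcal/mol. The entropy term alone comes to +14.0 kcal/mol: at the saddle point two molecules move as one unit, and free motion has turned into vibration. 86 reactions of the class are counted: their median correction is +14.1 kcal/mol, and four of five run from +12.9 kcal/mol to +14.9 kcal/mol; here it lies inside that range. Adding 14.1 kcal/mol to the electronic barrier of each of these reactions gave the one in free energy to within 1.2 kcal/mol in at least four cases in five: the margin to keep. For this reaction the sum is 33.8 kcal/mol, the computed barrier 34.1 kcal/mol: a gap of 0.3 kcal/mol, inside the margin. With the geometries unchanged, a better level, ωB97M-V/def2-TZVP, gives this step an electronic barrier of 27.4 kcal/mol.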